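Both reactants are four-membered lactones, `O=[C:2]1[CH2:1][C@@:5](C2CCC2)(C(F)(F)F)[O:3]1` and `CC(=O)OC[C@:5]1(C(F)(F)F)[CH2:1][C:2](=O)[O:3]1`. Ring atom C5 carries a trifluoromethyl group in both and is bonded to O3 and C1, and C1 is a methylene carbon next to the carbonyl carbon C2. The one change is the fourth group on C5: cyclobutyl in one member, acetoxymethyl in the other. That group stands directly on an atom that loses a bond. C1-C5 breaks and O3-C2 breaks, while C5-O3 and C1-C2 each rise to a double bond. Ketene leaves, along with a trifluoromethyl ketone that keeps the varied group.

What does this one group do to the barrier? The forecaster reasoned that C5 would take on a share of positive charge on its way to the ketone. A group that donates electron density to that centre should lower the barrier, and one that pulls density away should raise it. Cyclobutyl was thought to be an ordinary alkyl donor with no withdrawing atoms near C5. The ester oxygen of acetoxymethyl was expected to destabilise the charge from one carbon away. The forecaster concluded that the cyclobutyl member would have the lower barrier by a definite gap.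

Barriers are counted from the reactant at its lowest located minimum; unless something else is named they are given in electronic energy, in the gas phase, at ωB97M-V/def2-TZVP//B3LYP-D3(BJ)/def2-SVP. The blind forecast that the cyclobutyl member would have the lower barrier does not hold: the barrier in electronic energy above the reactant at its lowest located minimum at ωB97M-V/def2-TZVP//B3LYP-D3(BJ)/def2-SVP in the gas phase for the cyclobutyl member, 59.4 kcal/mol, is higher than that for the acetoxymethyl member, 54.3 kcal/mol. On the size of the difference, the blind forecast of 3.0 kcal/mol for the gap by which the cyclobutyl member would lie below the other, both barriers taken in electronic energy above the reactant at its lowest located minimum at ωB97M-V/def2-TZVP//B3LYP-D3(BJ)/def2-SVP in the gas phase, came out 8.1 kcal/mol too large. In the calculation, the barrier in electronic energy above the reactant at its lowest located minimum at ωB97M-V/def2-TZVP//B3LYP-D3(BJ)/def2-SVP in the gas phase of the cyclobutyl member lies 5.1 kcal/mol above that of the acetoxymethyl member. Beside this stands a second pair of barriers: the barrier in electronic energy above the reactant at its lowest located minimum at B3LYP-D3(BJ)/def2-SVP in the gas phase for the cyclobutyl member, 56.1 kcal/mol, is higher than that for the acetoxymethyl member, 54.5 kcal/mol.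

What do the two saddle points look like? By bond order is meant the Wiberg bond order in the IAO basis, by charge the IAO charge, at B3LYP-D3(BJ)/def2-SVP. The varied group stands on C5. How long, then, is C1-C5 in each member? C1-C5 at the transition state of the cyclobutyl member, 2.12 Å, is longer than that bond at the transition state of the acetoxymethyl member, 1.84 Å. The other bond that breaks is O3-C2. O3-C2 at the transition state of the cyclobutyl member, 1.94 Å, is shorter than that bond at the transition state of the acetoxymethyl member, 2.27 Å. Within the acetoxymethyl member, at the transition state of the acetoxymethyl member, O3-C2 is further along than C1-C5. Along the path, the transition state is late in both members.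

Where does the step end for each member? The reaction energy in electronic energy between the separate, relaxed molecules of the two sides at ωB97M-V/def2-TZVP//B3LYP-D3(BJ)/def2-SVP in the gas phase for the cyclobutyl member, 34.9 kcal/mol, is lower than that for the acetoxymethyl member, 36.0 kcal/mol.

Four reacting atoms can now be read for charge. On the ketene side, the charge on C1 at the transition state of the acetoxymethyl member, -0.41 e, is more positive than that at the transition state of the cyclobutyl member, -0.46 e. At the carbonyl carbon of that fragment, the charge on C2 at the transition state of the acetoxymethyl member, 0.57 e, is more positive than that at the transition state of the cyclobutyl member, 0.51 e. At the ring carbon that carries the varied group, the charge on C5 at the transition state of the cyclobutyl member, 0.31 e, is more positive than that at the transition state of the acetoxymethyl member, 0.28 e. On the oxygen that ends up in the ketone, the charge on O3 at the transition state of the cyclobutyl member, -0.48 e, is more positive than that at the transition state of the acetoxymethyl member, -0.60 e.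

Does the charge on O3 go along with the barrier in this pair?

In this pair the lower barrier in electronic energy above the reactant at its lowest located minimum at ωB97M-V/def2-TZVP//B3LYP-D3(BJ)/def2-SVP in the gas phase goes with the more negative charge on O3 at the transition state.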